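`C[C:1]#[N+:9][O-:3].C[C:5](C)=[N:4]CC#N`

Take the methyl group off C1 of the nitrile oxide, put a vinyl group in its place, and leave everything else alone. The partner in both reactions is the same imine, with two methyl groups on its carbon and a cyanomethyl group on its nitrogen. The methyl case runs `C[C:1]#[N+:9][O-:3].C[C:5](C)=[N:4]CC#N>>C[C:1]1=[N:9][O:3][C:5](C)(C)[N:4]1CC#N`. The vinyl case starts from `C=CC#[N+][O-]` and the same imine.

Read the labels off the drawing. C1 is the nitrile oxide carbon, N9 its nitrogen and O3 its oxygen, while N4 and C5 are the nitrogen and carbon of the imine. Two bonds form, C1-N4 and O3-C5, and the product holds a ring of five atoms. In that ring C1-N9 drops to a double bond and N4-C5 drops to a single bond. The swapped group sits directly on C1, an atom that picks up a new bond, and O3 lies one atom further round, past N9.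

That leaves a few plain questions. What does the swap do to the barrier? Where does each reaction end up? What does each new bond look like at the transition state, both the one on the carbon carrying the group and the one at the oxygen end?

For all the energies that come next, barriers are counted from the separated molecules; unless something else is named they are given in electronic energy, in the gas phase, at ωB97M-V/def2-TZVP//B3LYP-D3(BJ)/def2-SVP. In the calculation, going from the vinyl member to the methyl member raises the barrier in electronic energy above the separated molecules at ωB97M-V/def2-TZVP//B3LYP-D3(BJ)/def2-SVP in the gas phase by 1.9 kcal/mol, from 9.7 kcal/mol to 11.6 kcal/mol. For comparison, the barrier in electronic energy above the separated molecules at B3LYP-D3(BJ)/def2-SVP in the gas phase for the vinyl member, 4.2 kcal/mol, is lower than that for the methyl member, 7.1 kcal/mol. At the product end of the step, the reaction energy in electronic energy between the separate, relaxed molecules of the two sides at ωB97M-V/def2-TZVP//B3LYP-D3(BJ)/def2-SVP in the gas phase for the methyl member, -45.7 kcal/mol, is lower than that for the vinyl member, -44.1 kcal/mol.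

Now for the transition states, one bond at a time. Bond orders come into this, and the bond orders are of Wiberg's kind, in the IAO basis, at B3LYP-D3(BJ)/def2-SVP. Reading the optimised structures, the transition state is early in both members. Going through the bonds of the pair, the two members are about the same in the C1-N4 distance, the share of its change in bond order that C1-N4 has made and the share of its change in bond order that O3-C5 has made, all at the transition state.

The bond to ask about next is C1-N4, on the carbon that carries the changed group. The vinyl member shows lengths of 2.04 Å for C1-N4 and 2.44 Å for O3-C5 at the transition state of the vinyl member, and the methyl member shows lengths of 2.06 Å for C1-N4 and 2.33 Å for O3-C5 at the transition state of the methyl member.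

Then comes the other new bond, out at the oxygen end of the molecule. O3-C5 at the transition state of the vinyl member, 2.44 Å, is longer than that bond at the transition state of the methyl member, 2.33 Å.

How does the O3-C5 distance at the transition state sit with the barrier?

In this pair the lower barrier in electronic energy above the separated molecules at ωB97M-V/def2-TZVP//B3LYP-D3(BJ)/def2-SVP in the gas phase goes with the longer O3-C5 distance at the transition state.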